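The groups on the reacting atoms can be read straight off the drawing of this case: `C[C:4]#[N+:3][CH2-:6].COC(=O)C[C:2](C)=[CH2:9]>>COC(=O)C[C@@:2]1(C)[CH2:6][N:3]=[C:4](C)[CH2:9]1`. In the left-hand partner, C4 bears a methyl group and is bonded to N3, which carries the formal positive charge; N3 is bonded in turn to C6, a methylene end with the formal negative charge. In the right-hand partner, C2 bears a methyl group and a methylene arm ending in the methyl ester group, and it is doubly bonded to C9, an unsubstituted methylene end. The ester group stands on neither reacting atom: one carbon separates its carbonyl carbon from C2. As drawn, from left to right, this step is a 1,3-dipolar cycloaddition of a nitrile ylide to an alkene.

Two bonds form as drawn, C4-C9 and C6-C2. N3-C4 drops from a triple to a double bond, C9-C2 drops to a single bond, and C2 is then bonded to four carbon atoms. The product is drawn with a five-membered ring that holds one nitrogen atom and a carbon-nitrogen double bond.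

The drawing leaves open where the transition state lies, how high it stands and how the two new bonds share their change along the path. This discussion stays with the one step and with what the calculation can say about it. In what comes next, unless something else is named, an energy here is an electronic energy at B3LYP-D3(BJ)/def2-SVP in the gas phase and a barrier is counted from the complex of the two partners. Throughout, charges are IAO charges and bond orders are Wiberg bond orders in the IAO basis.

The atoms to look at are the two pairs that must meet, C4 with C9 and C6 with C2. The point at 2% of the stretch of the path in which the bonds change has an electronic energy at B3LYP-D3(BJ)/def2-SVP in the gas phase of 6.1 kcal/mol above the complex of the two partners, with 2.75 Å for C4-C9 (bond order 0.06), 2.99 Å for C6-C2 (0.05).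

Where does the transition state lie? The transition state is reached at 39% of the stretch of the path in which the bonds change.

How high does it stand? The calculation arrives at a barrier that comes to 10.1 kcal/mol in electronic energy above the complex of the two partners at B3LYP-D3(BJ)/def2-SVP in the gas phase. Beside it stands a barrier that comes to 12.2 kcal/mol in electronic energy above the complex of the two partners at ωB97M-V/def2-TZVP//B3LYP-D3(BJ)/def2-SVP in the gas phase.

How far have the forming bonds come at that saddle point, judged by bond order? The two forming bonds have made 23% of their change in bond order at the transition state, on average: by that measure (under 40% early, over 60% late) it is early; where it lies on the way, in per cent of the stretch, is another measure.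

And which of C4-C9 and C6-C2 has come further there? At the transition state, C4-C9 and C6-C2 are about equally far along.

Do the two bonds change together or one after the other? Along the path C4-C9 and C6-C2 change together. C4-C9 has made half of its change by 57% of the stretch of the path in which the bonds change, and C6-C2 has made half of its change by 58% of that stretch. Along the path the bonds change in one stage.

The same two pairs of atoms, C4 with C9 and C6 with C2, are the ones to return to in the last part of the stretch. The point at 97% of the stretch of the path in which the bonds change has an electronic energy at B3LYP-D3(BJ)/def2-SVP in the gas phase of 44.5 kcal/mol below the complex of the two partners, with 1.73 Å for C4-C9 (bond order 0.92), 1.73 Å for C6-C2 (0.90). From the point at 97% of that stretch the energy has 21.6 kcal/mol yet to fall to the minimum at the product end of the path. The calculation assigns the step a reaction energy of -66.1 kcal/mol in electronic energy between the minima at the two ends of the path at B3LYP-D3(BJ)/def2-SVP in the gas phase. On the same geometries the more reliable ωB97M-V/def2-TZVP gives this step a reaction energy of -73.7 kcal/mol.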